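What exactly happens to the atoms in this step, bond by bond?

Start with what sits at the reacting atoms in `C[N:4]=[N+:1]=[N-:2].c1ccc(C[C:8]#[CH:7])nc1>>C[n:4]1[n:1][n:2][c:8](Cc2ccccn2)[cH:7]1`: N4 of methyl azide carries the methyl group, C7 of the alkyne carries one hydrogen, and C8 carries a methylene group that links it to a pyridine ring, at the ring carbon next to the ring nitrogen.

As drawn, from left to right, this step is a 1,3-dipolar cycloaddition of an azide to an alkyne.

On the left stand two molecules. Methyl azide is a chain of three nitrogens, N4, N1 and N2, drawn with two double bonds along it, a formal plus charge on N1 and a formal minus charge on N2. Its partner is a terminal alkyne, with the triple bond C7-C8 at the end of the methylene arm.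

On the right stands one molecule, a neutral five-membered ring of three nitrogens and two carbons. Two bonds are new: N4-C7 forms, and N2-C8 forms. In the product, C7 stands between N4 and C8. No bond is gone: N1-N2 and C7-C8 are present on both sides, and each is now a bond of the ring.

The comparison is of electronic energies in the gas phase; both levels are run on one set of geometries, from B3LYP-D3(BJ)/def2-SVP; each reaction energy is taken between the separate, relaxed molecules of the two sides. From M06-2X/def2-TZVP to ωB97M-V/def2-TZVP this step's reaction energy goes from -72.3 kcal/mol to -75.8 kcal/mol; that is a shift of -3.5 kcal/mol. Over 427 counted steps of this class, the same change of level shifts the reaction energy by -3.5 kcal/mol in the median, by -4.5 kcal/mol to -3.1 kcal/mol in eight of ten; among those counted, this step lies inside that span. With a further step of this class in hand, its reaction energy at M06-2X/def2-TZVP less 3.5 kcal/mol stands for the one at ωB97M-V/def2-TZVP, usually to within 1.0 kcal/mol, that span's farthest reach from its median; such a margin covers the move from one level to the other and says nothing of the error left at the second. On this step -72.3 kcal/mol less 3.5 kcal/mol gives -75.8 kcal/mol, which is the value computed at ωB97M-V/def2-TZVP to the tenth.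

How often such an estimate holds was counted on some computed cases of the class; for further cases it may hold less often.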